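`C[c:9]1c[cH:3][cH:7][cH:6][c:10]1[O:11][CH2:5][CH:4]=[CH2:12]>>C[C:9]1=C[CH:3]=[CH:7][C@@H:6]([CH2:12][CH:4]=[CH2:5])[C:10]1=[O:11]` The reactant as drawn is an allyl aryl ether whose benzene ring bears a methyl group beside the ether carbon; the product is a cyclohexadienone with the allyl group on the ring carbon next to the carbonyl group. One bond forms, C6-C12, and one bond breaks, O11-C5. Which has come furthest at the transition state, the bond between the ether oxygen and the allyl methylene carbon or the bond between the ring carbon and the allyl terminus?

The Wiberg bond orders (IAO basis, at B3LYP-D3(BJ)/def2-SVP) of the bonds that change, each at the reactant end of the path, at the transition state and at the product end: C6-C12 0.00, 0.36, 0.94; O11-C5 0.93, 0.30, 0.01; C10-O11 1.00, 1.44, 1.79; C5-C4 1.02, 1.51, 1.96; C6-C10 1.40, 1.18, 0.96; C4-C12 1.97, 1.43, 1.04; C6-C7 1.43, 1.26, 1.03; C10-C9 1.35, 1.16, 1.05; C7-C3 1.44, 1.58, 1.81. O11-C5 joins the ether oxygen to the methylene carbon of the allyl group, and C6-C12 joins the unsubstituted ring carbon beside the ether carbon to the terminal carbon of the allyl group; in the calculation, among the bonds that form or break the one furthest along at the transition state is O11-C5, which breaks, at 69% of its change in bond order; the one least far along is C6-C12, which forms, at 38%. C6-C12 and O11-C5 make up 50% and 50% of the stretching of the two forming and breaking bonds in the transition state's imaginary mode (374i cm-1): about even shares.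

Atom by atom, the IAO charge, at B3LYP-D3(BJ)/def2-SVP, in e at the reactant end of the path, the transition state, the product end: C6 -0.16, -0.15, -0.15; C10 0.19, 0.26, 0.35; O11 -0.37, -0.45, -0.42; C5 -0.03, -0.15, -0.29; C4 -0.14, -0.16, -0.11; C12 -0.28, -0.20, -0.22; C7 -0.14, -0.14, -0.11; C3 -0.15, -0.15, -0.16; C9 -0.01, -0.02, -0.03. C5 is the allyl methylene carbon, bonded to O11 in the reactant and the terminal alkene carbon of the product; by the optimised structures, among the labelled atoms C5 has become more negative by 0.12 e on the way to the transition state, more than any other. By the transition state about half of the shift in charge on the labelled atoms has taken place. Added up over the changing bonds that end at one atom, the Wiberg orders at the reactant end of the path, at the transition state and at the product end come to: C5 (O11-C5 and C5-C4): 1.95, 1.81, 1.97, lowest at the transition state.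

With O11, C5, C4, C12, C6 and C10 in a six-membered chair ring at the transition state, the calculation gives a 39.8 kcal/mol barrier in electronic energy above the reactant at its lowest located minimum at ωB97M-V/def2-TZVP//B3LYP-D3(BJ)/def2-SVP in the gas phase.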